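The substrate `Cn1c(-c2cccc(Cl)c2)cc2c1nc(N)n[c:9]2[Cl:2]` is built from a six-membered ring with two nitrogens, fused to a five-membered ring. C9 lies in the ring with the two nitrogens, bears Cl2 and is bonded directly to one of those nitrogens; its third neighbour is a carbon at the ring fusion. An amino group sits on the carbon between the two nitrogens. The five-membered ring carries a methyl group on its nitrogen and a chlorophenyl group on the next carbon. The pyrrolide `c1cc[n-:1]c1` has its formal negative charge on N1. The products are `Cn1c(-c2cccc(Cl)c2)cc2c1nc(N)n[c:9]2-[n:1]1cccc1` and `[Cl-:2]`. C9-N1 forms and C9-Cl2 breaks. The change drawn is an attack by an anion on a halogen-bearing aromatic carbon.

The forecaster reasoned that the ring nitrogens would activate C9. It reasoned that the fused pyrrole ring and the amino group would donate into the ring that holds C9. The forecaster concluded that this ring would not be very electrophilic. The forecaster expected the two partners to be strongly bound to each other before attack. The anion should have to give up this binding at the saddle point, and the deactivated ring should add to the barrier. The forecaster pictured the charge as largely held in the ring at the saddle point. It expected C9-Cl2 to be moderately stretched. It expected C9-N1 to be well formed but longer than in the product.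

The optimised structures give C9-Cl2 measuring 1.75 Å at the path's reactant end and C9-N1 measuring 1.41 Å at the end of the path. The saddle point shows 2.20 Å for C9-N1 and 1.76 Å for C9-Cl2 at the transition state. For the forming bond, the forecast of 1.88 Å for C9-N1 turned out 0.32 Å too short. The forecast of 2.12 Å for C9-Cl2 lay 0.36 Å too long. Bond orders (Wiberg) and charges are those of GFN2-xTB. The bond-order count comes to C9-N1 with a bond order of 0.28 in the transition state, beside C9-Cl2 with a bond order of 0.93. Which partner gives electrons? The pyrrolide has given up charge at the saddle point, while the substrate has taken up charge at the transition state.

How large is the barrier? A neural network potential named OrbMol v2 gave both energies and geometries. Gas-phase free energy (1 atm, 298 K, low modes treated after Grimme) is meant, measured from the two partners' complex, except where stated. The calculation arrives at a barrier of 14.1 kcal/mol. The blind guess of 16.0 kcal/mol for the barrier ended up 1.9 kcal/mol too high. The overall balance of the step is a -38.1 kcal/mol reaction energy, from start to end of the path, the products staying together as one complex. The barrier is that of one initial conformer. The potential approximates ωB97M-V with def2-TZVPD. The energy of the saddle point was lowered by three tenths of a kcal/mol, a shift fitted to DFT on similar steps.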